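How does a hydrogen get from one carbon to the next in this molecule, and how high is the barrier on the way?

Good question, and we can take it slowly. We begin at the reactant end of the path, with `CO[C]Cc1ccc(OC)cc1`, and the whole step as drawn is `COc1ccc([CH2:6][C:4][O:1]C)cc1>>COc1ccc(/[CH:6]=[CH:4]\[O:1]C)cc1`. As drawn, from left to right, this step is a 1,2-shift of hydrogen in a singlet carbene.

Read the left side of the reaction atom by atom. C4 is the carbene carbon: it is bonded to two atoms, O1 and C6, and carries no hydrogen. O1 has a methyl group on its other side. C6 is a methylene carbon, holding two hydrogens, one of them named H6, and it links C4 to a benzene ring. That ring bears a methoxy group of its own, para to the point where C6 is attached.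

Now read the right side. The former H6 stands on C4, C6 has one hydrogen left, and the two carbons are joined by a double bond. The ring and its methoxy group look the same on both sides of the arrow. So the drawing asks for three things: H6-C4 forms, H6-C6 breaks, and C6-C4 rises to a double bond.

Two conventions come next. For all the numbers below, the level is B3LYP-D3(BJ)/def2-SVP in the gas phase and the energies are given in electronic energy, unless something else is named; a barrier is counted from the minimum at the reactant end of the path. Likewise, by bond order is meant the Wiberg bond order in the IAO basis, by charge the IAO charge.

Keep your eye on H6 and its two carbons, C6 and C4. 28% into the stretch of the path in which the bonds change, the electronic energy at B3LYP-D3(BJ)/def2-SVP in the gas phase stands at 11.8 kcal/mol above the minimum at the reactant end of the path; H6-C4 is 1.62 Å long (bond order 0.13), H6-C6 is 1.15 Å long (0.78).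

Where does the transition state lie? The transition state lies at 57% of the stretch of the path in which the bonds change. The atoms to look at there are again H6, C6 and C4. 57% into the stretch of the path in which the bonds change, the electronic energy at B3LYP-D3(BJ)/def2-SVP in the gas phase stands at 22.3 kcal/mol above the minimum at the reactant end of the path; H6-C4 is 1.32 Å long (bond order 0.45), H6-C6 is 1.33 Å long (0.46).

And how far have the changes come by then? Judged by how far the bond changes have come at the transition state, 49% on average (under 40% early, over 60% late), the transition state is central; the per cent of the stretch says where it lies on the way, which is another measure.

How high is the barrier you asked about? The calculation gives a barrier in electronic energy above the minimum at the reactant end of the path at B3LYP-D3(BJ)/def2-SVP in the gas phase that comes to 22.3 kcal/mol. Beside it stands a barrier in electronic energy above the minimum at the reactant end of the path at ωB97M-V/def2-TZVP//B3LYP-D3(BJ)/def2-SVP in the gas phase that comes to 24.0 kcal/mol. The path has a single stage.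

The point at 57% of the stretch of the path in which the bonds change is not the path's end: its energy stands 72.7 kcal/mol above the minimum at the product end of the path. The step has a -50.4 kcal/mol reaction energy in electronic energy between the minima at the two ends of the path at B3LYP-D3(BJ)/def2-SVP in the gas phase.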